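`C[C:2](C)=[CH:6]F.N#Cc1cccc([C:4](=[O:10])[O:3][OH:5])c1`

Which bonds change, and in what sequence, when the alkene and the peracid of this step react?

C2 carries two methyl groups and C6 carries a fluorine and a hydrogen, and a double bond joins the two carbons. In the other molecule, O5 carries H5 and is bonded to O3. O3 is bonded to C4, which also carries the carbonyl oxygen O10 and a ring with a cyano group on it. The reaction as drawn is `C[C:2](C)=[CH:6]F.N#Cc1cccc([C:4](=[O:10])[O:3][OH:5])c1>>C[C:2]1(C)[C@@H:6](F)[O:5]1.N#Cc1cccc([C:4]([OH:10])=[O:3])c1`. As drawn, from left to right, this step is an epoxidation of an alkene by a peracid (the Prilezhaev reaction).

Three bonds form, C2-O5, C6-O5 and H5-O10, while O5-H5 and O5-O3 break. C2-C6 drops to a single bond, O3-C4 rises to a double bond and C4-O10 drops to a single bond. On the product side, C2, C6 and O5 are joined in a ring.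

The forecaster reasoned that the two methyl groups on C2 would push electron density into the double bond and make the alkene a good nucleophile. It reasoned that the cyano group would make O5 more electrophilic, and that the barrier should be somewhat lower than for an unsubstituted aryl peracid. The forecaster reasoned that O5 would keep its proton until its bonding to carbon was advanced, so C6-O5 should change before O5-H5. The forecaster pictured modest bond formation to O5 and modest peroxide stretching at the transition state; it concluded that the transition state would be central. It reasoned that oxygen transfer would come first and the proton relay second, so the profile should show two stages.

Now the energies: what follows is electronic energy at B3LYP-D3(BJ)/def2-SVP in the gas phase wherever nothing else is named, with each barrier counted from the complex of the two partners. By bond order is meant the Wiberg bond order in the IAO basis.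

The atom to look at is O5: at 26% of the stretch of the path in which the bonds change the electronic energy at B3LYP-D3(BJ)/def2-SVP in the gas phase is 14.6 kcal/mol above the complex of the two partners, with C2-O5 at 2.24 Å (bond order 0.18), C6-O5 at 2.17 Å (0.20), H5-O10 at 1.68 Å (0.13), O5-H5 at 1.00 Å (0.74), O5-O3 at 1.73 Å (0.64).

Where does the transition state lie? The transition state comes at 33% of the stretch of the path in which the bonds change. Compare the two bonds that break: O5-O3 is further along than O5-H5 at the transition state. For the position of this saddle point, the blind forecast that the transition state would be central does not hold: the several forming and breaking bonds have made 23% of their change in bond order at the transition state, on average: by that measure (under 40% early, over 60% late) it is early; where it lies on the way, in per cent of the stretch, is another measure.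

How high does it stand? The calculation gives a barrier in electronic energy above the complex of the two partners at ωB97M-V/def2-TZVP//B3LYP-D3(BJ)/def2-SVP in the gas phase that comes to 23.4 kcal/mol. Beside it stands a barrier in electronic energy above the complex of the two partners at B3LYP-D3(BJ)/def2-SVP in the gas phase that comes to 15.0 kcal/mol. The blind forecast of 14.0 kcal/mol for the barrier in electronic energy above the complex of the two partners at B3LYP-D3(BJ)/def2-SVP in the gas phase came out 1.0 kcal/mol too low, which counts as a hit.

Do the bonds change together or one after the other? O5-O3 is half changed at 38% of the stretch of the path in which the bonds change, and C6-O5 is half changed at 53% of that stretch. For the proton, O5-H5 is half changed at 86% of that stretch. Along the path H5-O10 and O5-H5 change together. On the sequence of the carbon-oxygen bond and the bond to the proton: the blind forecast that C6-O5 would change before O5-H5 along the path holds: along the path C6-O5 changes before O5-H5. The forecast that the path would run in two stages does not hold: the path runs in one stage.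

Now look at C2-O5, C6-O5 and O5-O3: at 75% of the stretch of the path in which the bonds change the electronic energy at B3LYP-D3(BJ)/def2-SVP in the gas phase is 3.6 kcal/mol below the complex of the two partners, with C2-O5 at 1.80 Å (bond order 0.60), C6-O5 at 1.65 Å (0.73), H5-O10 at 1.52 Å (0.28), O5-H5 at 1.11 Å (0.57), O5-O3 at 2.18 Å (0.09). At 75% of that stretch the path is not yet at its end: the energy there lies 60.1 kcal/mol above the minimum at the product end of the path. The step has a reaction energy in electronic energy between the minima at the two ends of the path at B3LYP-D3(BJ)/def2-SVP in the gas phase that comes to -63.7 kcal/mol.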